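Start at the reactant end of the path, with two separate molecules: the nitrone `CC(C)(C)/[CH:5]=[N+:2](/C)[O-:3]` and the alkyne `CO[C:8]#[CH:6]`. The product drawn for them is `CO[C:8]1=[CH:6][C@@H:5](C(C)(C)C)[N:2](C)[O:3]1`. The step drawn here, read from left to right, is a 1,3-dipolar cycloaddition of a nitrone to an alkyne.

Go through the nitrone atom by atom. C5 carries one hydrogen and a tert-butyl group, and it is double-bonded to N2. N2 also carries a methyl group and the formal positive charge, and a single bond joins it to O3, which holds the formal negative charge. In the alkyne, a triple bond joins C6 and C8. C6 carries a hydrogen and C8 carries a methoxy group.

Now compare the two sides of the drawing. Two new bonds form, C5-C6 and O3-C8. The drawn product has a five-membered ring running O3, N2, C5, C6, C8 and back to O3. C5-N2 drops to a single bond. C6-C8 is drawn triple on the left and double on the right. The tert-butyl group stays on C5, the methoxy group on C8 and the methyl group on N2. In the drawn product, N2 and O3 carry no formal charge.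

Two things are worth tracking from here on: the place of the transition state and the sequence of the two new bonds. For the numbers to come, unless something else is named, an energy here is an electronic energy at B3LYP-D3(BJ)/def2-SVP in the gas phase and a barrier is counted from the complex of the two partners. The bond orders are of Wiberg's kind, in the IAO basis.

Where on the way across does the transition state lie? The transition state lies at 32% of the stretch of the path in which the bonds change. The atoms to look at there are C5 and C6, then O3 and C8: the point at 32% of the stretch of the path in which the bonds change has an electronic energy at B3LYP-D3(BJ)/def2-SVP in the gas phase of 17.6 kcal/mol above the complex of the two partners, with 2.19 Å for C5-C6 (bond order 0.32), 2.35 Å for O3-C8 (0.21). That climb, in the calculation, is a barrier of 17.6 kcal/mol at B3LYP-D3(BJ)/def2-SVP in the gas phase, in electronic energy, above the complex of the two partners. Set beside it stands a barrier of 20.7 kcal/mol at ωB97M-V/def2-TZVP//B3LYP-D3(BJ)/def2-SVP in the gas phase, in electronic energy, above the complex of the two partners.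

How far have the bond changes come at this transition state? Judged by how far the bond changes have come at the transition state, 26% on average (under 40% early, over 60% late), the transition state is early; the per cent of the stretch says where it lies on the way, which is another measure.

Do C5-C6 and O3-C8 change together or one after the other? Along the path C5-C6 changes before O3-C8. Bond by bond, C5-C6 is half changed at 43% of the stretch of the path in which the bonds change, and O3-C8 is half changed at 61% of that stretch. The path has a single stage.

Look once again at C5-C6 and O3-C8: the point at 98% of the stretch of the path in which the bonds change has an electronic energy at B3LYP-D3(BJ)/def2-SVP in the gas phase of 41.1 kcal/mol below the complex of the two partners, with 1.54 Å for C5-C6 (bond order 0.98), 1.47 Å for O3-C8 (0.93). Note that the path goes on beyond the point at 98% of that stretch: the energy there is still 9.5 kcal/mol above the minimum at the product end of the path. For the whole step the calculation gives a reaction energy of -50.6 kcal/mol at B3LYP-D3(BJ)/def2-SVP in the gas phase, in electronic energy, between the minima at the two ends of the path.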